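`COc1cccc([C:3](=[O:4])[CH:9]=[C:6]=[O:5])c1.C[C:1]#[CH:7]>>COc1cccc(-[c:3]2[o:4][c:1](C)[cH:7][c:6](=[O:5])[cH:9]2)c1`

`COc1cccc([C:3](=[O:4])[CH:9]=[C:6]=[O:5])c1.CO[C:1]#[CH:7]>>COc1cccc(-[c:3]2[o:4][c:1](OC)[cH:7][c:6](=[O:5])[cH:9]2)c1`

The pair shown is made of two reactions of a single class: each time, from left to right as drawn, a [4+2] cycloaddition of an alpha-oxoketene with an alkyne to a 4H-pyran-4-one.

In the methyl member and the methoxy member alike, the left-hand side holds the same alpha-oxoketene. Its aryl ring is bonded to the ketone carbon C3, which carries O4 as a double bond. C3 is joined through C9 to the ketene carbon C6, and C6 carries O5. Its partner on that side is an alkyne with a hydrogen on the end carbon C7 and a substituent on the other triple-bonded carbon, C1. The right-hand side of each reaction is one molecule with a six-membered ring that holds one oxygen. Going round that ring, the atoms are O4, C1, C7, C6, C9 and C3. Two bonds are new on the right-hand side: O4-C1 and C6-C7. No pair of bonded atoms comes apart. O4-C3 drops to a single bond, C3-C9 rises to a double bond, and C9-C6 drops to a single bond. C1-C7, a triple bond on the left-hand side, is a double bond on the right-hand side. The one changed group sits on C1: a methyl group in the methyl member, and a methoxy group, attached through its oxygen, in the methoxy member. On the left-hand side the group stands directly on an alkyne carbon whose bonds change. On the right-hand side it stands on the ring carbon C1, between O4 and C7, and that carbon holds the new bond to O4.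

Which member has the lower, that is the more negative, reaction energy is said only for differences above 1.0 kcal/mol; what is compared throughout is the reaction energy at B3LYP-D3(BJ)/def2-SVP in the gas phase; the structures of reactants and products were optimised once, at B3LYP-D3(BJ)/def2-SVP, and their harmonic frequencies come from that level too; one definition serves both members: right-hand side less left-hand side, taken between the separate, relaxed molecules of the two sides; the zero-point-corrected energy of a molecule is its electronic energy together with what its harmonic vibrations hold at absolute zero.

For the reaction energy in electronic energy the calculation returns -63.0 kcal/mol for the methyl member and -73.8 kcal/mol for the methoxy member, so that the methoxy member lies 10.8 kcal/mol lower.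

The methyl member's reaction energy in the zero-point-corrected energy amounts to -57.5 kcal/mol, the methoxy member's to -68.5 kcal/mol; the two differ by 11.0 kcal/mol, with the methoxy member the lower.

The methoxy member's reaction energy less the methyl member's equals the energy of an exchange on paper, in which the methoxy member's reaction runs forwards and the methyl member's backwards.

The step from electronic energy to the zero-point-corrected energy changes the reaction energy of the methyl member by +5.5 kcal/mol and that of the methoxy member by +5.3 kcal/mol; the difference between the two changes by 0.2 kcal/mol, from -10.8 kcal/mol to -11.0 kcal/mol.

For this class the count runs over 335 pairs, which draw on 231 reactions: this change of the kind of energy shifts a reaction energy by 5.6 kcal/mol and the difference within a pair by 0.1 kcal/mol, median sizes; in eight pairs out of ten the difference changes by at most 0.3 kcal/mol; a lower member can be named in electronic energy in 218 pairs: in the zero-point-corrected energy the same member is lower in 215, the other in none, and the call is too close in 3; this pair is one of the pairs counted for the class.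

If a pair is a new one of this class, estimate the difference in the zero-point-corrected energy by the one in electronic energy; eight times out of ten the two lie within 0.3 kcal/mol; the lower member stays the lower in 215 of 218 pairs that can be ranked; one reaction energy alone shifts by 5.6 kcal/mol in the median, at least double the 0.1 kcal/mol of a difference; the accuracy of the harmonic treatment is not what these counts test.

The rule, applied to this pair, misses by 0.2 kcal/mol, within the 0.3 kcal/mol allowed; the ranking is the same both times: the methoxy member lies lower in electronic energy and in the zero-point-corrected energy.

How often such an estimate holds was counted on some computed cases of the class; for further cases it may hold less often.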